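`[CH:4]#[N+:8][O-:7].FC(F)(F)[CH:6]=[O:3]`

The ring of reacting atoms at the saddle point of this step has five members, C4, N8, O7, C6 and O3, and the step as drawn is `[CH:4]#[N+:8][O-:7].FC(F)(F)[CH:6]=[O:3]>>FC(F)(F)[C@@H:6]1[O:7][N:8]=[CH:4][O:3]1`. As drawn, from left to right, this step is a 1,3-dipolar cycloaddition of a nitrile oxide to a carbonyl group. The nitrile oxide is `[CH:4]#[N+:8][O-:7]`, a chain of three heavy atoms. Its end carbon, C4, bears one hydrogen and is drawn with a triple bond to N8. N8 carries a formal positive charge and a single bond to O7, and O7 carries a formal negative charge. The carbonyl partner is trifluoroacetaldehyde, `[O:3]=[CH:6]C(F)(F)F`. Its carbonyl carbon, C6, bears one hydrogen and a trifluoromethyl group, and it is drawn with a double bond to O3. The carbon of the trifluoromethyl group and its three fluorines carry no labels, and no bond of that group changes. Two bonds form in this step, and each joins a carbon of one molecule to an oxygen of the other. C4-O3 forms at the carbon end of the nitrile oxide. O7-C6 forms at its oxygen end. C4-N8 drops to a double bond, and O3-C6 drops to a single bond. N8-O7 is drawn as a single bond on both sides of the arrow. The product, `FC(F)(F)[C@H:6]1[O:3][CH:4]=[N:8][O:7]1`, is a five-membered ring closed by the two new bonds, and it carries no formal charge on any atom. In it C4 bears its hydrogen, O3 and N8. C6 bears four different substituents, its hydrogen, the trifluoromethyl group, O3 and O7, and the drawing gives this new stereocentre one defined configuration. Counted from the separated molecules; in this class two molecules meet at the saddle point; all at B3LYP-D3(BJ)/def2-SVP in the gas phase, the geometries and harmonic frequencies too. Zero-point energy is what a molecule's vibrations keep at absolute zero; a barrier takes in its change from starting point to saddle point. 8.6 kcal/mol in electronic energy, 10.4 kcal/mol with zero-point energy: a correction of +1.8 kcal/mol. Four in five of 47 counted reactions of the class show a correction from +0.7 kcal/mol to +1.7 kcal/mol, median +1.0 kcal/mol. Among these reactions a correction of +1.0 kcal/mol brought the electronic barrier to the one with zero-point energy, within a margin of 0.7 kcal/mol, in at least four cases in five. This reaction's own sum, 9.6 kcal/mol, misses the computed 10.4 kcal/mol by 0.8 kcal/mol: outside the margin.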